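The alkene `C[C:5](C1CCC1)=[CH2:4]` carries a methyl group and a cyclobutyl ring on C5, while C4 at the other end of the double bond is a methylene with two hydrogens. In the peracid `C[C:6](=[O:7])[O:1][OH:3]`, O3 bears H3 and is joined to O1, and O1 sits on C6, which also carries the carbonyl oxygen O7 and a methyl group. The reaction as drawn is `C[C:5](C1CCC1)=[CH2:4].C[C:6](=[O:7])[O:1][OH:3]>>C[C@:5]1(C2CCC2)[CH2:4][O:3]1.C[C:6]([OH:7])=[O:1]`.

As drawn, from left to right, this step is an epoxidation of an alkene by a peracid (the Prilezhaev reaction). C4-O3 and C5-O3 form, O3-O1 and O3-H3 break, and H3-O7 forms. The double bond C4-C5 drops to a single bond, C6-O7 drops to a single bond and O1-C6 rises to a double bond. The epoxide `C[C@]1(C2CCC2)CO1` stands on the product side beside the acid `CC(=O)O`.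

From these structures the forecaster reasoned that the two alkyl groups on C5 should push electron density into the pi bond. It reasoned that C5 would carry partial positive character as the oxygen came in, and that the alkyl groups would stabilise it. The forecaster judged that the cyclobutyl ring would act like an ordinary secondary alkyl group. The barrier should therefore be noticeably lowered against that of an unsubstituted alkene. The forecaster argued that a weak oxygen-oxygen bond and a carbon-carbon pi bond would be traded for two strong carbon-oxygen sigma bonds. The three-membered ring would cost something, but the step should still run downhill.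

How high is the saddle point? Unless something else is named, an energy here is an electronic energy at ωB97M-V/def2-TZVP on geometries from B3LYP-D3(BJ)/def2-SVP in the gas phase and a barrier is counted from the separated molecules. The calculation finds a barrier that comes to 19.8 kcal/mol above the separated molecules, in electronic energy at ωB97M-V/def2-TZVP//B3LYP-D3(BJ)/def2-SVP in the gas phase. The blind forecast of 14.0 kcal/mol for the barrier in electronic energy above the separated molecules at ωB97M-V/def2-TZVP//B3LYP-D3(BJ)/def2-SVP in the gas phase was 5.8 kcal/mol too low.

The barrier in electronic energy above the separated molecules in the gas phase, always with the saddle point and the minima on both sides as optimised at B3LYP-D3(BJ)/def2-SVP, comes to 7.5 kcal/mol at B3LYP-D3(BJ)/def2-SVP, 12.2 kcal/mol at B3LYP/6-31G(d), 21.0 kcal/mol at M06-2X/6-311+G(d,p) and 19.8 kcal/mol at ωB97M-V/def2-TZVP. Read as a shift, going from B3LYP-D3(BJ)/def2-SVP to B3LYP/6-31G(d)//B3LYP-D3(BJ)/def2-SVP, in electronic energy in the gas phase, raises the barrier, counted from the separated molecules, by 4.7 kcal/mol. In the same comparison, going from B3LYP-D3(BJ)/def2-SVP to M06-2X/6-311+G(d,p)//B3LYP-D3(BJ)/def2-SVP, in electronic energy in the gas phase, raises the barrier, counted from the separated molecules, by 13.5 kcal/mol.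

Where the step leads is the last question. The path ends with a -56.2 kcal/mol reaction energy between the minima at the two ends of the path, in electronic energy at ωB97M-V/def2-TZVP//B3LYP-D3(BJ)/def2-SVP in the gas phase. The same minima show a -56.3 kcal/mol reaction energy between the minima at the two ends of the path, in electronic energy at B3LYP-D3(BJ)/def2-SVP in the gas phase. The two sides also have a -52.1 kcal/mol reaction energy between the separate, relaxed molecules of the two sides, in electronic energy at ωB97M-V/def2-TZVP//B3LYP-D3(BJ)/def2-SVP in the gas phase. The blind forecast of -54.0 kcal/mol for the reaction energy in electronic energy between the separate, relaxed molecules of the two sides at ωB97M-V/def2-TZVP//B3LYP-D3(BJ)/def2-SVP in the gas phase was 1.9 kcal/mol too low, which counts as a hit.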